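Here is the step on the board, and I want you to read it from left to right: `C[C:1]1=[CH:4][C@H:5](c2ccccc2)[O:2][C:9](=O)[CH2:8]1>>C[C:1](/[CH:4]=[CH:5]/c1ccccc1)=[CH2:8].O=[C:9]=[O:2]`. The forecaster thought that this ring would open in one single transition state, with no intermediate on the way. Now check what you can read off the drawing yourself. The ring has six atoms, in the order C1, C4, C5, O2, C9, C8. C5 carries the phenyl group, C1 carries the methyl group, and C9 is the carbonyl carbon of the ester group. The bonds that break are C8-C9 and C5-O2, and C9 leaves with its two oxygens as carbon dioxide. As drawn, from left to right, this step is a retro-hetero-Diels-Alder loss of carbon dioxide from a 3,6-dihydro-2-pyranone to a diene.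

What comes next in the reasoning? The forecaster reasoned that six electrons would move around the ring, and it expected both breaking bonds to lengthen in that one transition state. Which bond should stretch further? The forecaster argued that the phenyl group on C5 would stabilise developing positive or radical character there, so C5-O2 should stretch further. It reasoned that C8 would have no comparable group, so C8-C9 should lag slightly. It guessed a length for each of the two bonds. And the height of the climb? The forecaster thought that the carbon-oxygen bond would be strong, and it expected the transition state to pay for loosening two single bonds before the new double bonds were established. From that it guessed a barrier. The forecaster pictured the fragments well separated and the diene not yet planar and conjugated, and it concluded that the transition state should be central.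

Now you open the calculation. The saddle point has a single imaginary frequency of 315i cm-1, and the path has a single stage. Take the carbon-carbon bond: the optimised structure has C8-C9 at 1.52 Å at the reactant end of the path and C8-C9 at 1.70 Å at the transition state. The forecast of 2.10 Å for C8-C9 is 0.40 Å longer than the calculated value. And the carbon-oxygen bond? Here you read C5-O2 at 1.44 Å at the reactant end of the path and C5-O2 at 2.27 Å at the transition state. The forecast of 2.25 Å for C5-O2 is 0.02 Å shorter than the calculated value and counts as a hit.

How far has each bond come? The bond orders are of Wiberg's kind, in the IAO basis and the charges are IAO charges, at B3LYP-D3(BJ)/def2-SVP. The calculation assigns a bond order of 0.69 for C8-C9 at the transition state and a bond order of 0.23 for C5-O2. Around the ring you read a bond order of 1.20 for C8-C1, a bond order of 1.40 for C4-C5 and a bond order of 1.48 for O2-C9. C8-C9 has covered 28% of the way to its product bond order, and C5-O2 has covered 75% of the way to its product bond order. On average the two breaking bonds stand at 52% of their change in bond order. The blind forecast that the transition state would be central holds: the transition state is central.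

That leaves the energy. Energies are given in electronic energy at ωB97M-V/def2-TZVP//B3LYP-D3(BJ)/def2-SVP in the gas phase, unless something else is named, and a barrier is counted from the reactant at its lowest located minimum. Between the two sides of the equation stands a 0.1 kcal/mol reaction energy in electronic energy between the separate, relaxed molecules of the two sides at ωB97M-V/def2-TZVP//B3LYP-D3(BJ)/def2-SVP in the gas phase. And the climb itself? It comes out as a 36.5 kcal/mol barrier in electronic energy above the reactant at its lowest located minimum at ωB97M-V/def2-TZVP//B3LYP-D3(BJ)/def2-SVP in the gas phase. The blind forecast of 37.0 kcal/mol for the barrier in electronic energy above the reactant at its lowest located minimum at ωB97M-V/def2-TZVP//B3LYP-D3(BJ)/def2-SVP in the gas phase lies 0.5 kcal/mol over the calculated value and counts as a hit.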